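`CCO[C:5]1=[C:10](Cl)[C:8](=[O:7])[C:1](=[O:9])[O:2]1`

An ethoxy group on C5 and a chlorine on C10 stand beside the reacting atoms in `CCO[C:5]1=[C:10](Cl)[C:8](=[O:7])[C:1](=[O:9])[O:2]1>>CCO[C:5]([C:10](Cl)=[C:8]=[O:7])=[O:2].[C-:1]#[O+:9]`. As drawn, from left to right, this step is a loss of carbon monoxide from a furan-2,3-dione to an alpha-oxoketene.

What is the reactant? It is a five-membered ring of C5, C10, C8, C1 and O2, in which the ring oxygen O2 links C1 to C5. C5 and C10 share the ring's carbon-carbon double bond. C8 and C1 are neighbouring carbonyl carbons, C8 bearing O7 and C1 bearing O9.

Which atoms depart? C1 departs with O9 as carbon monoxide. Two bonds break, O2-C1 and C1-C8, and these open the ring. C1-O9 rises to a triple bond.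

What becomes of the remaining ring atoms? O2-C5 rises to a double bond, which makes C5 the carbon of an ethyl ester. C10-C5 drops to a single bond. C8-C10 rises to a double bond. The other product is an open chain, in which C8 is the ketene carbon, double-bonded to C10 and to O7.

Barriers are told in electronic energy, at B3LYP-D3(BJ)/def2-SVP; the structures are the gas-phase ones throughout, and a solvent model is laid on them in single-point calculations; the zero of every barrier is the reactant at its lowest located minimum.

From a conductor-like polarizable continuum model of acetonitrile to the SMD (solvation model based on density) continuum model of acetonitrile this step's barrier goes from 24.9 kcal/mol to 26.1 kcal/mol; the shift with the change of model is +1.2 kcal/mol.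

Among the steps counted for the class, 368 in all, the median shift of the barrier is +1.2 kcal/mol; eight of ten lie between +0.9 kcal/mol and +1.5 kcal/mol; this step, itself counted, lies within that span.

With a further step of the class in view, the barrier in the SMD model of acetonitrile is estimated as the one in the conductor-like model of acetonitrile plus 1.2 kcal/mol, the margin being 0.3 kcal/mol, the farthest that the span runs from its median; what the margin covers is the shift's spread among the counted steps, not a model's error.

For the step at hand, 24.9 kcal/mol plus 1.2 kcal/mol gives 26.1 kcal/mol, the very value computed in the SMD model of acetonitrile, to the tenth; the barrier in the conductor-like model of acetonitrile, left as it is, lies 1.2 kcal/mol from the value computed in the SMD model of acetonitrile.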